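`CS/[CH:7]=[CH:6]/[CH:3]=[CH2:5].COC(OC)[CH:9]=[O:4]`

The ring of reacting atoms at the saddle point has six members, C7, C6, C3, C5, O4 and C9, and they come from this reaction as drawn: `CS/[CH:7]=[CH:6]/[CH:3]=[CH2:5].COC(OC)[CH:9]=[O:4]>>COC(OC)[C@H:9]1[C@H:7](SC)[CH:6]=[CH:3][CH2:5][O:4]1`

As drawn, from left to right, this step is a hetero-Diels-Alder reaction of a diene with a heterodienophile.

What must change along the way? In `[CH2:5]=[CH:3]/[CH:6]=[CH:7]/SC` the chain runs from the methylene end C5 through C3 and C6 to C7, which carries the methylthio group. In `COC([CH:9]=[O:4])OC` the carbonyl carbon C9 carries the dimethoxymethyl group and is double-bonded to O4. Two bonds form, C7-C9 and C5-O4. As drawn, C7-C6 drops to a single bond, C3-C5 drops to a single bond, C9-O4 drops to a single bond, and C6-C3 rises to a double bond. The drawn product is a six-membered ring holding one oxygen, O4. The saddle point itself is the exo one.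

Where was that saddle point found? It and the minima on both sides were optimised at B3LYP-D3(BJ)/def2-SVP in the gas phase, and every other level here is a single point on those geometries.

How high is the barrier at the geometry's own level? Energies are given in electronic energy at B3LYP-D3(BJ)/def2-SVP in the gas phase and a barrier is counted from the separated molecules, unless something else is named. On that footing the step meets a barrier that comes to 15.3 kcal/mol in electronic energy above the separated molecules at B3LYP-D3(BJ)/def2-SVP in the gas phase.

What do the other levels give? Take the two that share a basis set, one functional after the other. The first brings a barrier that comes to 26.2 kcal/mol in electronic energy above the separated molecules at B3LYP/6-31G(d)//B3LYP-D3(BJ)/def2-SVP in the gas phase. Next comes a barrier that comes to 17.0 kcal/mol in electronic energy above the separated molecules at M06-2X/6-31G(d)//B3LYP-D3(BJ)/def2-SVP in the gas phase. Two levels with other functionals remain. One of them keeps the basis set of the geometry's level and yields a barrier that comes to 13.6 kcal/mol in electronic energy above the separated molecules at PBE0-D3(BJ)/def2-SVP//B3LYP-D3(BJ)/def2-SVP in the gas phase. The last one yields a barrier that comes to 22.9 kcal/mol in electronic energy above the separated molecules at ωB97X-D/6-311+G(d,p)//B3LYP-D3(BJ)/def2-SVP in the gas phase.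

And how much energy lies between the two sides of the step? For the pair of reactants and `COC(OC)[C@@H]1OCC=C[C@H]1SC`, the geometry's own level has a reaction energy of -29.0 kcal/mol in electronic energy between the separate, relaxed molecules of the two sides at B3LYP-D3(BJ)/def2-SVP in the gas phase. In the same order of levels, the calculation then has a reaction energy of -18.0 kcal/mol in electronic energy between the separate, relaxed molecules of the two sides at B3LYP/6-31G(d)//B3LYP-D3(BJ)/def2-SVP in the gas phase. Next stands a reaction energy of -35.4 kcal/mol in electronic energy between the separate, relaxed molecules of the two sides at M06-2X/6-31G(d)//B3LYP-D3(BJ)/def2-SVP in the gas phase. After it stands a reaction energy of -37.2 kcal/mol in electronic energy between the separate, relaxed molecules of the two sides at PBE0-D3(BJ)/def2-SVP//B3LYP-D3(BJ)/def2-SVP in the gas phase. The last entry is a reaction energy of -27.8 kcal/mol in electronic energy between the separate, relaxed molecules of the two sides at ωB97X-D/6-311+G(d,p)//B3LYP-D3(BJ)/def2-SVP in the gas phase.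

How far, then, does each barrier lie from the one at the level of the geometry? Going through the levels once more, with B3LYP-D3(BJ)/def2-SVP as the reference, B3LYP/6-31G(d)//B3LYP-D3(BJ)/def2-SVP gives a barrier, counted from the separated molecules, that is 10.9 kcal/mol higher, in electronic energy in the gas phase. For the next one, with B3LYP-D3(BJ)/def2-SVP as the reference, M06-2X/6-31G(d)//B3LYP-D3(BJ)/def2-SVP gives a barrier, counted from the separated molecules, that is 1.7 kcal/mol higher, in electronic energy in the gas phase. Then, with B3LYP-D3(BJ)/def2-SVP as the reference, PBE0-D3(BJ)/def2-SVP//B3LYP-D3(BJ)/def2-SVP gives a barrier, counted from the separated molecules, that is 1.7 kcal/mol lower, in electronic energy in the gas phase. Finally, with B3LYP-D3(BJ)/def2-SVP as the reference, ωB97X-D/6-311+G(d,p)//B3LYP-D3(BJ)/def2-SVP gives a barrier, counted from the separated molecules, that is 7.6 kcal/mol higher, in electronic energy in the gas phase.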